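Study notes on this step, starting with what sits at the reacting atoms in `O=[N+]([O-])[c:2]1nc[cH:3][n:5][n:9]1.COc1cccc([C:1]#[CH:8])c1>>COc1cccc(-[c:1]2[c:2]([N+](=O)[O-])nc[cH:3][cH:8]2)c1.[N:5]#[N:9]`: C2 carries the nitro group, C3 a hydrogen, C1 the aryl ring and C8 a hydrogen.

The step drawn here, read from left to right, is a Diels-Alder reaction of a triazine or pyridazine with an alkyne in which dinitrogen leaves in the same kinetic step. From the saddle point the path followed at this level leads down to the aromatic ring and dinitrogen and passes the bicyclic adduct's geometry without stopping at a minimum.

The molecule `O=[N+]([O-])[c:2]1nc[cH:3][n:5][n:9]1` is a six-membered ring with three nitrogens. N5 and N9 are bonded to each other, and the third nitrogen, unlabelled, stands between C2 and an unlabelled ring carbon that is the neighbour of C3. C2 is bonded to N9 and C3 to N5, so C2 and C3 stand opposite each other across the ring. The partner `[CH:8]#[C:1]c1cccc(OC)c1` is a terminal alkyne on a benzene ring: C1 is bonded to that ring, C8 is the terminal carbon, and the methoxy group stands meta to the alkyne.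

Two bonds form, C2-C1 and C3-C8, and two break, C2-N9 and N5-C3. The substituted alkyne carbon pairs with the nitro-bearing carbon, the terminal alkyne carbon with C3. C1-C8 is a triple bond in the alkyne and a bond of the new ring in `COc1cccc(-[c:1]2[cH:8][cH:3]cn[c:2]2[N+](=O)[O-])c1`. N9-N5 is a ring bond in the triazine and the triple bond of `N#N`. The new ring is a pyridine made of C1, C2, C3, C8 and the two unlabelled ring atoms, and in it the nitro and aryl groups stand on neighbouring carbons, with the nitro-bearing carbon next to the ring nitrogen.

No structure was relaxed in a solvent model: each such model acts on the gas-phase geometries as they are; as its zero a barrier has the separated molecules; the barriers told here are electronic energies, all at B3LYP-D3(BJ)/def2-SVP. For this step the calculation gives a barrier of 12.4 kcal/mol in a conductor-like polarizable continuum model of acetonitrile and of 14.1 kcal/mol in the SMD (solvation model based on density) continuum model of acetonitrile: the change of model shifts the barrier by +1.7 kcal/mol. With 208 steps of this class counted, the shift of the barrier has +0.9 kcal/mol as its median and +0.4 kcal/mol to +1.4 kcal/mol as the span of eight in ten; this step is one of the counted; it lies above that span. When a further step of the class is taken up, add 0.9 kcal/mol to the value in the conductor-like model of acetonitrile, and the result estimates that step's barrier in the SMD model of acetonitrile, in most cases within 0.5 kcal/mol (so far does the span reach from its median); what the margin covers is the shift's spread among the counted steps, not a model's error; with 0.5 kcal/mol of margin on 0.9 kcal/mol, eight cases of ten share the sign of the shift, while its size runs from +0.4 kcal/mol to +1.4 kcal/mol. Taking this step as the case, 12.4 kcal/mol plus 0.9 kcal/mol is 13.3 kcal/mol; the calculation in the SMD model of acetonitrile gives 14.1 kcal/mol; the gap, 0.8 kcal/mol, lies outside the margin; had nothing been added, 1.7 kcal/mol would lie between the two.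

How often such an estimate holds was counted on some computed cases of the class; for further cases it may hold less often.

On the same geometries the more reliable ωB97M-V/def2-TZVP puts this step's gas-phase barrier 8.6 kcal/mol higher than B3LYP-D3(BJ)/def2-SVP does.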